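The bonds to make and break stand in `Fc1ccccc1/[CH:7]=[CH:2]/[CH2:3][O:4][C:5](C(Cl)(Cl)Cl)=[NH:9]>>Fc1ccccc1[C@@H:7]([NH:9][C:5](C(Cl)(Cl)Cl)=[O:4])[CH:2]=[CH2:3]`: N9-C7 forms and O4-C3 breaks. The step drawn here, read from left to right, is a [3,3]-sigmatropic rearrangement of an allylic imidate to an amide (the Overman type).

What is the reactant? It is the imidate `[NH:9]=[C:5]([O:4][CH2:3]/[CH:2]=[CH:7]/c1ccccc1F)C(Cl)(Cl)Cl`. O4 links C3, a methylene carbon, to C5. C5 carries the trichloromethyl group and is double-bonded to N9, which bears one hydrogen. From C3 the chain runs to C2, and C2 is double-bonded to C7, with C3 and the aryl group drawn trans across that double bond. C7 bears one hydrogen and an ortho-fluorophenyl group.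

What is the product? It is the amide `[CH2:3]=[CH:2][C@H:7]([NH:9][C:5](=[O:4])C(Cl)(Cl)Cl)c1ccccc1F`. N9 now links C5 to C7. C7 is a stereocentre, drawn as a single configuration, with N9, C2, its hydrogen and the aryl group around it.

What becomes of the bonds between these atoms? C5-O4 rises to a double bond, and N9-C5 drops to a single bond. O4 ends as the carbonyl oxygen on C5. C3-C2 rises to a double bond, and C2-C7 drops to a single bond. C2 and C3 end as a vinyl group on C7, with C3 as its terminal methylene carbon.

Every barrier here is an electronic energy at B3LYP-D3(BJ)/def2-SVP; a solvent model enters by single points alone, on the geometries optimised in the gas phase; barriers are heights above the reactant at its lowest located minimum. For this step the calculation gives a barrier of 27.2 kcal/mol in the gas phase and of 26.3 kcal/mol in a conductor-like polarizable continuum model of toluene; that makes a shift of -0.9 kcal/mol. Across the 395 steps counted in this class, this change of medium moves the barrier by -1.0 kcal/mol in the median; -1.7 kcal/mol to -0.2 kcal/mol covers eight of ten steps; this step belongs to those counted and lies within that span. For a further step that belongs to this class, its barrier in the gas phase less 1.0 kcal/mol stands for the one in the conductor-like model of toluene, in most cases within 0.8 kcal/mol, the farthest that the span runs from its median; the margin is on the shift alone, not on how true the continuum model is; at 0.8 kcal/mol the margin is over half of the median's 1.0 kcal/mol: the rule says which way the barrier shifts rather than how far. Carried out on this step, the rule gives 27.2 kcal/mol less 1.0 kcal/mol, that is 26.2 kcal/mol, beside 26.3 kcal/mol computed in the conductor-like model of toluene; the two lie 0.1 kcal/mol apart, inside the margin; the barrier in the gas phase, left as it is, lies 0.9 kcal/mol from the value computed in the conductor-like model of toluene.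

How often such an estimate holds was counted on some computed cases of the class; for further cases it may hold less often.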